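What can be read off the drawing alone? The reactant `O=CN[CH:1]=[O:2]` carries two formyl groups on one nitrogen. C1 is the carbon of one of them: it holds the hydrogen H1, the double-bonded oxygen O2, and the nitrogen. That nitrogen bears its own hydrogen and the second formyl group. In the product `O=C[NH+]=[C-:1][OH:2]` the former H1 sits on O2, C1-O2 has dropped to a single bond, C1 is drawn with a negative formal charge, and the nitrogen is drawn positive and double-bonded to C1. Two bonds must change as drawn: O2-H1 forms and C1-H1 breaks. C1, O2 and H1 make a ring of three atoms at the transition state.

What would one guess with nothing else in hand? The forecaster reasoned that the hydrogen would have to pass through a bridging position, bonded well to neither atom. It reasoned that the bond being broken is strong and that the carbon left behind would become divalent, so the barrier should be very costly. The forecaster thought the nitrogen lone pair would help the carbene-like carbon, but it thought the second formyl group would draw that lone pair away. The forecaster judged the product to be high in energy, and it expected the transition state to sit close to the product. The forecaster pictured a single hydrogen sliding across one bond, so it expected no intermediate on the way. It also expected the carbon-hydrogen bond to begin stretching while the oxygen-hydrogen distance would still be waiting to contract.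

Before any of this can be tested, two conventions have to be fixed. On the energies, barriers are counted from the minimum at the reactant end of the path; unless something else is named they are given in electronic energy, in the gas phase, at B3LYP-D3(BJ)/def2-SVP. On the bonds, by bond order is meant the Wiberg bond order in the IAO basis, by charge the IAO charge.

Now along the path, from the reactant end. Where does H1 stand between its two partners near the start of the stretch, and what has been paid by then? The calculation gives that at 13% of the stretch of the path in which the bonds change the electronic energy at B3LYP-D3(BJ)/def2-SVP in the gas phase is 73.8 kcal/mol above the minimum at the reactant end of the path, with O2-H1 at 1.33 Å (bond order 0.15), C1-H1 at 1.18 Å (0.72).

Where is the top? According to the calculation, the transition state lies at 30% of the stretch of the path in which the bonds change. On that question of position, the blind forecast that the transition state would be late does not hold: judged by how far the bond changes have come, the transition state is early.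

How high is the top? The calculation gives a 77.9 kcal/mol barrier in electronic energy above the minimum at the reactant end of the path at B3LYP-D3(BJ)/def2-SVP in the gas phase. A second energy on the same geometry gives a 75.4 kcal/mol barrier in electronic energy above the minimum at the reactant end of the path at ωB97M-V/def2-TZVP//B3LYP-D3(BJ)/def2-SVP in the gas phase. On the height, the blind forecast of 78.0 kcal/mol for the barrier in electronic energy above the minimum at the reactant end of the path at B3LYP-D3(BJ)/def2-SVP in the gas phase came out 0.1 kcal/mol too high, which counts as a hit.

A sceptic next asks where each of the two bonds to H1 reaches its midpoint. By the calculation, C1-H1 is half changed at 38% of the stretch of the path in which the bonds change, and O2-H1 is half changed at 44% of that stretch. On the sequence, the blind forecast that C1-H1 would change before O2-H1 along the path has the numbers leaning in its favour: they put C1-H1 ahead, though not by enough on every measure for a firm call.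

What remains to be seen is the far side of the top. The thing to look at is again H1 and its two distances, now toward the product end. There the calculation finds that at 75% of the stretch of the path in which the bonds change the electronic energy at B3LYP-D3(BJ)/def2-SVP in the gas phase is 60.2 kcal/mol above the minimum at the reactant end of the path, with O2-H1 at 1.01 Å (bond order 0.69), C1-H1 at 1.45 Å (0.13).

One question is left: does the hydrogen travel in a single sweep, or does the path pause somewhere? On the shape of the path, the blind forecast that the path would run in one stage holds: along the path the bonds change in one stage.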